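`C[C:3]#[N+:7][CH2-:8].N#CC[CH:9]=[CH2:4]>>C[C:3]1=[N:7][CH2:8][C@H:9](CC#N)[CH2:4]1`

`[CH:3]#[N+:7][CH2-:8].N#CC[CH:9]=[CH2:4]>>N#CC[C@@H:9]1[CH2:8][N:7]=[CH:3][CH2:4]1`

The pair shown is made of two reactions of a single class: each time, from left to right as drawn, a 1,3-dipolar cycloaddition of a nitrile ylide to an alkene.

One group separates the two drawings: C3 carries a methyl group in the methyl member and a hydrogen atom in the hydrogen member. On the left-hand side of each reaction stand two molecules. One is the nitrile ylide, in which C3 is triple-bonded to N7 and N7 is bonded to the negatively charged methylene carbon C8. The other is one and the same alkene, whose double bond joins the terminal carbon C4 to C9, with a cyanomethyl group on C9. On the right-hand side stands one molecule, a five-membered ring with one nitrogen atom in it. Two bonds form, C3-C4 and C8-C9. C4-C9 drops to a single bond, and the triple bond at N7 is a double bond on the right-hand side; no bond breaks. The varied group stands on C3 on both sides, on an atom whose bonds change: at the triple bond on the left, and at the ring double bond, beside the new bond to C4, on the right.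

The four reaction energies are electronic energies, computed for the gas phase; a reaction energy is, for both members, the difference between the separate, relaxed molecules of the two sides, left-hand side subtracted from right-hand side; reaction energies are ranked with their signs, the more negative being the lower, and not ranked at 1.0 kcal/mol or less apart; at neither level is a structure relaxed again: reactants and products stand as optimised at B3LYP-D3(BJ)/def2-SVP.

Taken at B3LYP/def2-SVP, the reaction energy is -66.9 kcal/mol in the methyl member's case and -65.6 kcal/mol in the hydrogen member's; the methyl member's reaction energy is the lower of the two, by 1.3 kcal/mol.

The methyl member's reaction energy at B3LYP-D3(BJ)/def2-SVP amounts to -73.4 kcal/mol, the hydrogen member's to -71.3 kcal/mol, so that the methyl member lies 2.1 kcal/mol lower.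

On paper, the hydrogen member's reaction forwards and the methyl member's backwards add up to an exchange, whose energy is the hydrogen member's reaction energy less the methyl member's.

From B3LYP/def2-SVP to B3LYP-D3(BJ)/def2-SVP, -6.5 kcal/mol is the shift of the methyl member's reaction energy and -5.7 kcal/mol that of the hydrogen member's; the difference between the two changes by 0.8 kcal/mol, from +1.3 kcal/mol to +2.1 kcal/mol.

For 328 counted pairs from 315 reactions of the class, the median sizes are 7.4 kcal/mol for the shift of a reaction energy and 0.7 kcal/mol for the change of a difference; in eight pairs out of ten the change stays at 1.3 kcal/mol or less; 192 pairs can be ranked at B3LYP/def2-SVP, and at B3LYP-D3(BJ)/def2-SVP the ranking is unchanged in 170, reversed in 2 and lost, as too close, in 20; the pairs counted for the class include this pair.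

If a further pair from the class is to be judged, carry the difference at B3LYP/def2-SVP over unchanged; eight times out of ten the difference at B3LYP-D3(BJ)/def2-SVP lies within 1.3 kcal/mol of that; the ranking is kept in 170 of 192 ranked pairs; one reaction energy alone shifts by 7.4 kcal/mol in the median, at least double the 0.7 kcal/mol of a difference; the counts compare one setting with the other and give no verdict on either level.

Carried over unchanged, this pair's difference would be off by 0.8 kcal/mol, within the 1.3 kcal/mol allowed; at B3LYP/def2-SVP as at B3LYP-D3(BJ)/def2-SVP, the lower reaction energy belongs to the methyl member.

How often such an estimate holds was counted on some computed cases of the class; for further cases it may hold less often.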